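When two hydrogens pass from a ring to a carbon-carbon double bond, how far has each of them travelled at the top of the climb? The reaction as drawn is `CO[C:2]1=[CH:3][CH2:9][CH2:5][CH:11]=[C:1]1C.N#C/[CH:7]=[CH:10]/C#N>>CO[c:2]1[cH:3][cH:9][cH:5][cH:11][c:1]1C.N#C[CH2:7][CH2:10]C#N`. The step drawn here, read from left to right, is a transfer of two hydrogens from a dihydroarene to an alkene, drawn as one step. Partner A is `CO[C:2]1=[CH:3][CH2:9][CH2:5][CH:11]=[C:1]1C`, which bears C1, C2, C3, H9, C5, C9, C11 and H5, and partner B is `N#C/[CH:7]=[CH:10]/C#N`, which bears C7 and C10.

The drawing settles what has to change. Partner A is built on a six-membered ring. Its double bonds are C2-C3 and C11-C1, and between them stand the two adjacent saturated carbons C9 and C5, which carry H9 and H5. C2 bears a methoxy group and C1 a methyl group. Partner B has a cyano group on each of C7 and C10, the two carbons of its double bond. Two bonds have to break, H9-C9 and C5-H5, and two have to form, H9-C7 and H5-C10. C7-C10 drops to a single bond. The two products are `N#CCCC#N` and `COc1ccccc1C`, the latter with a benzene ring.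

Does the path pass through one stage or several? The path has a single stage. Charges are IAO charges and bond orders are Wiberg bond orders in the IAO basis, at B3LYP-D3(BJ)/def2-SVP.

The ring carbons hold their hydrogens at the outset, with an H9-C9 distance of 1.10 Å at the reactant end of the path and a C5-H5 distance of 1.11 Å. The saddle point has a single imaginary frequency of 1221i cm-1 and lengths of 1.48 Å for H9-C7 and 1.50 Å for H5-C10 and 1.29 Å for H9-C9 and 1.29 Å for C5-H5 at the transition state. Do the two hydrogens keep pace with each other? Along the path H9-C7 and H5-C10 change together, and along the path H9-C9 and C5-H5 change together. The bond order of H9-C7 at the transition state, 0.35, and that of H5-C10, 0.35, are about the same, and the bond order of H9-C9 at the transition state, 0.55, and that of C5-H5, 0.56, are about the same.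

And the carbon frame around the moving hydrogens? The double bond of partner B stands as C7-C10 with a bond order of 1.26 at the transition state, and the ring has C2-C3 with a bond order of 1.55 and C11-C1 with a bond order of 1.65.

How far has the whole exchange come? The four forming and breaking bonds have made 40% of their change in bond order on average. The structure carries a synchronicity of 0.98 at the transition state. The transition state is early.

Which partner gives electrons on the way to this point? Partner A has given up 0.34 e of charge at the transition state, and partner B has taken up 0.34 e of charge at the transition state. Among the frontier orbitals, the gap from the HOMO of partner A to the LUMO of partner B at B3LYP-D3(BJ)/def2-SVP, 2.2 eV, is smaller than the gap from the HOMO of partner B to the LUMO of partner A at B3LYP-D3(BJ)/def2-SVP, 8.1 eV.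

How high is the barrier? Unless something else is named, an energy here is an electronic energy at ωB97M-V/def2-TZVP on geometries from B3LYP-D3(BJ)/def2-SVP in the gas phase and a barrier is counted from the complex of the two partners. The calculation gives a barrier of 35.9 kcal/mol in electronic energy above the complex of the two partners at ωB97M-V/def2-TZVP//B3LYP-D3(BJ)/def2-SVP in the gas phase. What does bending each partner into shape cost? The electronic distortion energy of partner B at B3LYP-D3(BJ)/def2-SVP in the gas phase, 12.6 kcal/mol, is smaller than that of partner A, 34.0 kcal/mol. Where does the step end? It closes with a -38.4 kcal/mol reaction energy in electronic energy between the minima at the two ends of the path at ωB97M-V/def2-TZVP//B3LYP-D3(BJ)/def2-SVP in the gas phase.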